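`C[O:4][C:3](C)(C)[C:1]1(C)O[CH2:9]1`

Let us draw it and read the groups. C1 carries a methyl group and sits in the three-membered ring with an oxygen and the methylene carbon C9. Next to it stands C3, which bears two methyl groups and the methoxy oxygen O4. The reaction as drawn is `C[O:4][C:3](C)(C)[C:1]1(C)O[CH2:9]1>>C[O:4][C:1]1(C)O[CH2:9][C:3]1(C)C`. We read four changes off it: C1-C9 breaks, C3-O4 breaks, C1-O4 forms and C3-C9 forms. The three-membered ring of the reactant becomes the four-membered ring of the product.

The forecaster reasoned that one small ring traded for another should leave the energy nearly unchanged, and that the transition state should then lie near the middle of the path. The forecaster pictured O4 attacking C1 with its lone pairs. It expected C3-O4 to loosen and C1-O4 to form early, and it expected C9 to slide from C1 to C3 only afterwards. C9 was thought to be the poorest carrier of charge, so its bonds should trail. That sequence should give a path in two stages. The forecaster reasoned that the barrier should come from four bonds reorganising in one arrangement with charge separated and nothing around to assist.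

Two conventions, and then we walk the path. Unless something else is named, an energy here is an electronic energy at B3LYP-D3(BJ)/def2-SVP in the gas phase, and a barrier is counted from the minimum at the reactant end of the path. The charges are IAO charges and the bond orders are of Wiberg's kind, in the IAO basis.

Let us keep our eyes on the two breaking bonds, C3-O4 and C1-C9: 26% into the stretch of the path in which the bonds change, the electronic energy at B3LYP-D3(BJ)/def2-SVP in the gas phase stands at 63.0 kcal/mol above the minimum at the reactant end of the path; C3-C9 is 2.41 Å long (bond order 0.04), C1-O4 is 2.22 Å long (0.04), C1-C9 is 1.60 Å long (0.83), C3-O4 is 2.07 Å long (0.57). Where on the stretch does the saddle point lie? The transition state comes at 51% of the stretch of the path in which the bonds change. The blind forecast that the transition state would be central holds: the four forming and breaking bonds have made 49% of their change in bond order at the transition state, on average: by that measure (under 40% early, over 60% late) it is central; where it lies on the way, in per cent of the stretch, is another measure.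

How high is that saddle point? The climb comes out as a 93.4 kcal/mol barrier in electronic energy above the minimum at the reactant end of the path at ωB97M-V/def2-TZVP//B3LYP-D3(BJ)/def2-SVP in the gas phase. Beside that figure stands an 86.8 kcal/mol barrier in electronic energy above the minimum at the reactant end of the path at B3LYP-D3(BJ)/def2-SVP in the gas phase. The blind forecast of 48.0 kcal/mol for the barrier in electronic energy above the minimum at the reactant end of the path at B3LYP-D3(BJ)/def2-SVP in the gas phase came out 38.8 kcal/mol too low.

Do the four bonds change together or one after the other? Along the path C3-O4 changes before C1-O4. In numbers, C3-O4 is half changed at 33% of the stretch of the path in which the bonds change, and C1-O4 is half changed at 63% of that stretch. For the sequence of C1-O4 and C3-C9, the blind forecast that C1-O4 would change before C3-C9 along the path stays open: the calculation does not settle it. Now the shape of the path: the forecast that the path would run in two stages does not hold: the path has a single stage.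

We move on along the path and watch C1-O4 and C3-C9: 77% into the stretch of the path in which the bonds change, the electronic energy at B3LYP-D3(BJ)/def2-SVP in the gas phase stands at 65.0 kcal/mol above the minimum at the reactant end of the path; C3-C9 is 2.16 Å long (bond order 0.71), C1-O4 is 1.74 Å long (0.69), C1-C9 is 2.02 Å long (0.08), C3-O4 is 2.33 Å long (0.04). The point at 77% of that stretch is not the path's end: its energy stands 73.2 kcal/mol above the minimum at the product end of the path. Across the whole step the calculation has a reaction energy in electronic energy between the minima at the two ends of the path at B3LYP-D3(BJ)/def2-SVP in the gas phase that comes to -8.2 kcal/mol. At this level the step runs further downhill than the forecaster's guess of a nearly unchanged energy.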